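Bonds to sort out in `COc1cccc([C@H:4]2[CH:1]=[CH:6][CH2:5][S@:9](=O)[O:2]2)c1>>COc1cccc(/[CH:4]=[CH:1]\[CH:6]=[CH2:5])c1.O=[S:9]=[O:2]`: C5-S9 and C4-O2 have to break, and those are the two bonds lost outright.

The step drawn here, read from left to right, is a retro-hetero-Diels-Alder loss of sulfur dioxide from a sultine to a diene.

Nothing forms here between atoms that were unbonded in the sultine; every other change is a change of order along a bond already present. Now the reactant, atom by atom. It has a ring of six atoms as drawn, running C4, C1, C6, C5, S9, O2 and back to C4. C4 carries one hydrogen, the ring oxygen O2 and an aryl group, which is a benzene ring with a methoxy group meta to the point of attachment. C1 and C6 carry one hydrogen each and share the ring's double bond. C5 is a methylene carbon joined to S9. S9 bears C5, O2 and a second oxygen, doubly bonded and outside the ring. That second oxygen stays on sulfur through the step. C4 and S9 are both stereocentres as drawn.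

Along the carbon chain, C1-C6 drops to a single bond, while C1-C4 and C5-C6 each rise to a double bond. On the sulfur side, O2-S9 rises to a double bond, and S9 leaves with both oxygens as sulfur dioxide. What is new in the diene: C4 now bears the aryl group and one hydrogen, C5 is a terminal methylene, and the aryl group and C6 stand cis across C1-C4 as drawn.

Geometries from B3LYP-D3(BJ)/def2-SVP; on them electronic energies in the gas phase, barriers from the reactant at its lowest located minimum. The path computed for this step runs through the endo saddle point. This step's barrier reads 19.9 kcal/mol at B3LYP-D3(BJ)/def2-SVP and 25.6 kcal/mol at ωB97M-V/def2-TZVP, a move by +5.7 kcal/mol. Eight of ten of the 82 steps of its class computed alike show a move between +3.5 kcal/mol and +8.0 kcal/mol, with a median of +5.3 kcal/mol: this step lies inside that span. A next step of this class computed alike: its barrier at B3LYP-D3(BJ)/def2-SVP plus the class's median, give or take 2.7 kcal/mol, is what to expect at ωB97M-V/def2-TZVP: it held in eight of ten or more of these steps. For this step too the sum came within the allowance: 25.2 kcal/mol, 0.4 kcal/mol from its barrier at ωB97M-V/def2-TZVP; with nothing added the two barriers lie 5.7 kcal/mol apart; this step is itself among the 82 steps counted.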